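The reactant side as drawn is a benzene ring that bears a methyl ester group and, two ring positions along, an allyl ether oxygen. On the product side the allyl group sits on the ring carbon between those two substituents, and the ether oxygen is drawn as a ketone oxygen in a cyclohexadienone.

`COC(=O)[c:1]1[cH:8]cc[c:9]([O:2][CH2:4][CH:7]=[CH2:10])[cH:11]1>>COC(=O)[C:1]1=[CH:8]C=C[C:9](=[O:2])[C@H:11]1[CH2:10][CH:7]=[CH2:4]`

As drawn, C11-C10 forms and O2-C4 breaks.

Bond by bond, the Wiberg order (IAO basis, at B3LYP-D3(BJ)/def2-SVP) at the reactant end of the path, then at the transition state, then at the product end: C11-C10 0.00, 0.35, 0.93; O2-C4 0.94, 0.26, 0.00; C9-O2 1.07, 1.46, 1.79; C4-C7 1.02, 1.53, 1.97; C11-C9 1.38, 1.18, 0.96; C7-C10 1.97, 1.42, 1.03; C1-C11 1.37, 1.24, 1.01; C8-C1 1.39, 1.50, 1.71.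

O2-C4 is the ether link between the ring oxygen and the allyl methylene, and C11-C10 joins the ring carbon next to the ester-bearing carbon to the terminal alkene carbon of the allyl group. By the computed orders, of the bonds that form or break, O2-C4, which breaks, has come furthest at the transition state, 73% of its change in bond order, and C11-C10, which forms, least, 37%.

The synchronicity at the transition state is 0.68: it is counted only over the bonds that form or break (C11-C10 and O2-C4), not over those that only change their order, and 1 would mean that all of them have gone through the same share of their change in bond order.

C11-C10 makes up 55% of the stretching of the two forming and breaking bonds in the transition state's imaginary mode (355i cm-1): the largest share.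

The IAO charges on the labelled atoms, at B3LYP-D3(BJ)/def2-SVP, in e, again at the reactant end of the path, the transition state and the product end: C11 -0.18, -0.15, -0.16; C9 0.21, 0.28, 0.35; O2 -0.33, -0.45, -0.41; C4 -0.04, -0.15, -0.29; C7 -0.14, -0.16, -0.12; C10 -0.28, -0.19, -0.22; C8 -0.15, -0.14, -0.13; C1 -0.05, -0.05, -0.02.

O2 is the oxygen that is drawn as an ether in the reactant and as a carbonyl in the product. C4 is the allyl methylene attached to it, drawn as a terminal alkene carbon in the product. In the calculation, among the labelled atoms O2 and C4 have become more negative on the way to the transition state, by 0.12 e and 0.11 e, more than any other.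

The Wiberg orders of an atom's own changing bonds, summed at the reactant end of the path, then at the transition state, then at the product end: O2 (O2-C4 and C9-O2): 2.01, 1.72, 1.79, with a value at the transition state that is neither its lowest nor its highest by as much as 0.10; C4 (O2-C4 and C4-C7): 1.96, 1.79, 1.97, with its lowest value at the transition state.

For the passage of the allyl group from oxygen O2 to ring carbon C11, through a boat-shaped ring of six atoms at the transition state, the calculation gives a barrier of 43.7 kcal/mol in electronic energy above the reactant at its lowest located minimum at ωB97M-V/def2-TZVP//B3LYP-D3(BJ)/def2-SVP in the gas phase.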